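Let us begin with what is on the board: `C[C:1]1=[CH:8]C[CH:4]=[CH:3]1.CN(C)C(=O)[C:6]#[CH:9]>>CN(C)C(=O)[C:6]1=[CH:9][C@H:4]2C[C@@H:8]1[C:1](C)=[CH:3]2`. On the ring, C8 and C4 are the atoms that take on new bonds, and a methylene carbon links the two. C8 stands right next to C1, which carries the methyl group, while the neighbour of C4 is C3, which carries a hydrogen. On the alkyne, C6 carries the dimethylamide group and C9 carries a hydrogen. Two bonds form, C8-C6 and C4-C9. C8-C1 and C3-C4 drop to single bonds, C1-C3 rises to a double bond, and C6-C9 drops to a double bond. At the transition state the reacting atoms form a ring of six atoms.

What is open? How high is the barrier, which kind of energy are we quoting, and from where are we counting?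

As drawn, from left to right, this step is a Diels-Alder reaction with an alkyne as the dienophile. Turning an acyl group about its bond to the alkyne carbon can give more than one saddle point, and only one of them is given here, so its barrier is not shown to be the lowest; a check of eight reactions of amide, aldehyde, trifluoromethyl ketone and diester alkynes (b3lyp-d3bj with def2-svp, up to five starts each) found two to four, the two lowest about the same in height on six, close on two.

Let us settle our convention before we quote anything: unless something else is named, an energy here is an electronic energy at ωB97M-V/def2-TZVP on geometries from B3LYP-D3(BJ)/def2-SVP in the gas phase and a barrier is counted from the separated molecules. The climb to the saddle point comes out as a 16.1 kcal/mol barrier at ωB97M-V/def2-TZVP//B3LYP-D3(BJ)/def2-SVP in the gas phase, in electronic energy, above the separated molecules.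

Now we walk through the kinds of energy. Zero-point energy is the vibrational energy that every molecule keeps even at absolute zero. With that term included, we arrive at a 17.4 kcal/mol barrier at ωB97M-V/def2-TZVP//B3LYP-D3(BJ)/def2-SVP in the gas phase, in electronic energy with zero-point energy, above the separated molecules. Enthalpy comes next, with a 17.0 kcal/mol barrier at ωB97M-V/def2-TZVP//B3LYP-D3(BJ)/def2-SVP in the gas phase, in enthalpy, above the separated molecules. Free energy is the next stop on our list, and the calculation gives a 29.7 kcal/mol barrier at ωB97M-V/def2-TZVP//B3LYP-D3(BJ)/def2-SVP in the gas phase, in free energy (harmonic, 1 atm), above the separated molecules. With the low modes treated apart, we write down a 30.8 kcal/mol barrier at ωB97M-V/def2-TZVP//B3LYP-D3(BJ)/def2-SVP in the gas phase, in free energy (low modes after Grimme, 1 atm), above the separated molecules. The standard state is one more choice to make. The harmonic route then brings us to a 27.8 kcal/mol barrier at ωB97M-V/def2-TZVP//B3LYP-D3(BJ)/def2-SVP in the gas phase, in free energy (harmonic, 1 M), above the separated molecules. The route with the treated low modes brings us to a 29.0 kcal/mol barrier at ωB97M-V/def2-TZVP//B3LYP-D3(BJ)/def2-SVP in the gas phase, in free energy (low modes after Grimme, 1 M), above the separated molecules.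

So far, every count on the board has begun at the separated molecules. The two partners also form a complex, and that minimum at the reactant end of the path is a starting point of its own. What do we write down from there? The computed path has a 21.7 kcal/mol barrier at ωB97M-V/def2-TZVP//B3LYP-D3(BJ)/def2-SVP in the gas phase, in electronic energy, above the complex of the two partners. In enthalpy, we note a 21.1 kcal/mol barrier at ωB97M-V/def2-TZVP//B3LYP-D3(BJ)/def2-SVP in the gas phase, in enthalpy, above the complex of the two partners. The free energy from this zero brings a 24.4 kcal/mol barrier at ωB97M-V/def2-TZVP//B3LYP-D3(BJ)/def2-SVP in the gas phase, in free energy (harmonic, 1 atm), above the complex of the two partners. With the low modes treated apart, we note a 23.6 kcal/mol barrier at ωB97M-V/def2-TZVP//B3LYP-D3(BJ)/def2-SVP in the gas phase, in free energy (low modes after Grimme, 1 atm), above the complex of the two partners.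

How far apart do the two zeros lie? Counted from the complex of the two partners the barrier in electronic energy at B3LYP-D3(BJ)/def2-SVP in the gas phase is 7.3 kcal/mol higher than counted from the separated molecules. One caution: in a basis of this size each partner borrows the other's basis functions once the two are close, which lowers the complex and the transition state by a few kcal/mol against the separated molecules (basis-set superposition).

Where does the step lead? We reach `C[C:1]1=[CH:3][C@H:4]2[CH:9]=[C:6](C(=O)N(C)C)[C@@H:8]1C2`, the bicyclic product, with the dimethylamide group on C6.

The path has a reaction energy of -31.0 kcal/mol at B3LYP-D3(BJ)/def2-SVP in the gas phase, in electronic energy, between the minima at the two ends of the path.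

The step also has a reaction energy of -32.3 kcal/mol at ωB97M-V/def2-TZVP//B3LYP-D3(BJ)/def2-SVP in the gas phase, in electronic energy, between the minima at the two ends of the path.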